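`C/[CH:1]=[CH:8]\C.N[O:5][CH:7]=O`

Look at the two molecules with me, with nothing but the drawings to go on. The forecaster pictured the alkene slipping into the bond between the formyl carbon and the aminooxy oxygen, all in a small closed arrangement of the reacting atoms. The forecaster reasoned that four electrons would have to reorganise there without any easy route of the six-electron kind. It thought that the nitrogen lone pair next to O5 could help a little, and that the carbonyl group could take up some density from the alkene. The forecaster judged that the tight arrangement and the need to break a strong carbon-oxygen bond should still make the climb a costly one. For the geometry, the forecaster expected the breaking bond to be stretched a good way, and it expected the new bond from oxygen to carbon to be of much the same length. The forecaster assumed that bond breaking and bond making would be about equally advanced and that the reaction would be roughly thermoneutral or mildly exothermic. The forecaster concluded that the transition state should therefore be central.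

Now let us name things properly before any number arrives. The whole step is `C/[CH:1]=[CH:8]\C.N[O:5][CH:7]=O>>C[C@H:1]([CH:7]=O)[C@@H:8](C)[O:5]N`. Who is who? Partner A is `N[O:5][CH:7]=O`, which bears O5 and C7, and partner B is `C/[CH:1]=[CH:8]\C`, which bears C1 and C8. You can read the changes straight from the drawings: C1-C7 forms, C8-O5 forms, and C7-O5 breaks. The atoms C1, C7, O5 and C8 make up the ring of four atoms at the transition state.

Where do you start, then? With the geometry. Take the bond that has to go. In the optimised structures you find C7-O5 measuring 1.34 Å at the reactant end of the path, and then C7-O5 measuring 1.60 Å at the transition state. On that stretch, the forecast of 2.00 Å for C7-O5 came out 0.40 Å too long. What about the oxygen's new partner? The saddle point has C8-O5 measuring 2.18 Å, and the path finishes with C8-O5 measuring 1.43 Å at the product end of the path. The blind forecast of 2.10 Å for C8-O5 at the transition state came out 0.08 Å too short, which counts as a hit. The carbon-carbon contact completes the ring, with C1-C7 measuring 1.80 Å.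

Lengths tell you where the atoms are; how far has the bonding itself come? A word on terms: by bond order is meant the Wiberg bond order in the IAO basis, by charge the IAO charge. Going bond by bond, C1-C7 has made 60% of its change in bond order at the transition state, while C7-O5 has made 42% of its change in bond order. For the remaining one, C8-O5 has made 23% of its change in bond order. Over the set, the three forming and breaking bonds have made 42% of their change in bond order on average. As for the place of the saddle point on the path, the blind forecast that the transition state would be central holds: the transition state is central.

You may also ask which way the electrons move between the two molecules. The computed charges say that partner B has given up 0.28 e of charge at the transition state.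

That leaves the height of the climb. Note the convention once: unless something else is named, an energy here is an electronic energy at B3LYP-D3(BJ)/def2-SVP in the gas phase, and a barrier is counted from the separated molecules. How is the cost divided between bending the molecules and letting them meet? In the calculation, the 37.1 kcal/mol of electronic energy to distort partner A, the 14.8 kcal/mol of electronic energy to distort partner B and the electronic interaction energy of -9.6 kcal/mol between them add up to the barrier of 42.3 kcal/mol in electronic energy above the separated molecules at B3LYP-D3(BJ)/def2-SVP in the gas phase. Set against this barrier, the blind forecast of 55.0 kcal/mol for the barrier in electronic energy above the separated molecules at B3LYP-D3(BJ)/def2-SVP in the gas phase came out 12.7 kcal/mol too high.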